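Look at the groups in `C/[CH:9]=[CH:3]\[CH:8]=[C:5](/C)O>>C[C@H:9]1[C@@H:3]2[C@H:8]1[C@@:5]2(C)O`. C5 carries a hydroxy group and a methyl group, C9 carries a methyl group, and C3 and C8 each carry one hydrogen. The open chain has two carbon-carbon double bonds, C5-C8 and C3-C9, joined through C3-C8. And on the right-hand side? You find two three-membered rings sharing the C3-C8 bond, one made of C3, C8 and C9, the other of C3, C5 and C8.

What has to happen to get there? C5-C3 forms and C8-C9 forms. C5-C8 drops to a single bond, and C3-C9 drops to a single bond.

Where does the geometry come from? The saddle point and the minima on both sides were optimised at B3LYP-D3(BJ)/def2-SVP, and at the saddle point the reacting atoms form a ring of four atoms. Every other level you meet here is a single point on those geometries. So ask yourself two things. What does each of these levels do to the barrier? And how high is the barrier at each of them?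

The level is B3LYP-D3(BJ)/def2-SVP in the gas phase and the energies are given in electronic energy, unless something else is named; a barrier is counted from the minimum at the reactant end of the path. Start with the dispersion term: at B3LYP-D3(BJ)/def2-SVP, in electronic energy, the D3(BJ) dispersion term moves the barrier, counted from the minimum at the reactant end of the path, by 0.3 kcal/mol, which counts as about the same. Now take the remaining level: set against B3LYP-D3(BJ)/def2-SVP, M06-2X/def2-TZVP//B3LYP-D3(BJ)/def2-SVP lowers the barrier, counted from the minimum at the reactant end of the path, by 2.6 kcal/mol, both in electronic energy in the gas phase.

How high is the barrier itself, then? For this step, on the geometries optimised at B3LYP-D3(BJ)/def2-SVP, the saddle point's and those of the minima on both sides, the barrier in electronic energy above the minimum at the reactant end of the path in the gas phase comes to 81.1 kcal/mol at B3LYP-D3(BJ)/def2-SVP, 80.8 kcal/mol at B3LYP/def2-SVP and 78.5 kcal/mol at M06-2X/def2-TZVP.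

What about the two ends of the path, the open chain and the two rings? The calculation has a reaction energy of 33.4 kcal/mol in electronic energy between the minima at the two ends of the path at B3LYP-D3(BJ)/def2-SVP in the gas phase. Next stands a reaction energy of 32.3 kcal/mol in electronic energy between the minima at the two ends of the path at B3LYP/def2-SVP//B3LYP-D3(BJ)/def2-SVP in the gas phase. Then comes a reaction energy of 27.1 kcal/mol in electronic energy between the minima at the two ends of the path at M06-2X/def2-TZVP//B3LYP-D3(BJ)/def2-SVP in the gas phase.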